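How high is the barrier for this amine and allyl bromide, and how long are the two changing bonds at the saddle point?

Begin with what the forecaster could see: the structures, the bonds that change and the question asked, with no number from the calculation in view. This is the step it saw: `C([N:9]1CC[C@@H](N2CCN(CC2)c2ccccc2)[C@H](O)C1)c1ccccc1.[Br:6][CH2:5]C=C>>C=C[CH2:5][N@+:9]1(Cc2ccccc2)CC[C@@H](N2CCN(c3ccccc3)CC2)[C@H](O)C1.[Br-:6]`. The step is a halide displacement at carbon by a tertiary amine.

Let us read the drawing slowly. The substrate has a six-membered ring that holds N9, and N9 also bears a benzyl group. In the allyl bromide, C5 carries Br6 and stands next to the vinyl group. N9-C5 forms and C5-Br6 breaks. Two neutral reactants give two charged products, a quaternary ammonium ion and a bromide ion.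

Now for the forecaster's reasoning. The forecaster reasoned that N9 would attack C5 from the back while bromide left. It expected the π system of the neighbouring vinyl group to lower the barrier by overlapping with the p-like orbital at C5. Bromide should be a good leaving group, and a tertiary amine should be a strong nucleophile. The forecaster thought the large substrate could stabilise the developing charge through polarisation. Against these, the forecaster reasoned that the benzyl group and two ring carbons on N9 would cost some energy, and it expected them to push the nitrogen-carbon distance slightly longer. The forecaster concluded with one figure for the barrier and one length for each changing bond. It expected C5-Br6 at the saddle to be stretched beyond its normal length, and it expected N9-C5 to be longer than in the finished bond.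

Now we can turn to the calculation. The neural network potential OrbMol v2 supplied both geometries and energies. The measure is gas-phase electronic energy, from the separated molecules, unless said otherwise.

The climb for this step comes out as a barrier of 23.1 kcal/mol. The blind forecast of 12.0 kcal/mol for the barrier lay 11.1 kcal/mol too low. The barrier belongs to one starting conformer.

Next, look at the geometry around the reacting carbon. Around C5 the computed structure has an angle N9-C5-Br6 of 160° in the transition structure. Wiberg bond orders and charges were computed with GFN2-xTB. The two changing bonds appear as N9-C5 with a bond order of 0.36 at the transition state and C5-Br6 with a bond order of 0.42. The substrate has given up charge at the saddle point, and the allyl bromide has taken up charge at the transition state.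

Take the new bond now. The optimised structures give N9-C5 at 1.53 Å at the path's end and N9-C5 measuring 1.98 Å at the transition state. The guess of 2.08 Å for N9-C5 was 0.10 Å too long.

Last comes the bond that breaks. The computed geometries have C5-Br6 at 1.96 Å at the path's reactant end and C5-Br6 measuring 2.61 Å at the transition state. The forecast of 2.50 Å for C5-Br6 was 0.11 Å too short. The potential stands in for ωB97M-V/def2-TZVPD.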